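What barrier does the step `O=[C:8]1[CH2:2][C@@:3](C2CCC2)(C(F)(F)F)[O:5]1>>O=[C:8]=[CH2:2].FC(F)(F)[C:3](C1CCC1)=[O:5]` have, and what number does each level of theory give for it on the same structures?

The bonds C2-C3 and O5-C8 break, C2-C8 rises to a double bond, and C3-O5 rises to a double bond. In the reactant, C8, C2, C3 and O5 make up a four-membered ring: C8 bears the carbonyl oxygen, C2 is a methylene carbon, and C3 bears the cyclobutyl ring and the trifluoromethyl group. Cutting this ring across its two opposite sides leaves C8 and C2 in `C=C=O`, and C3 and O5 in `O=C(C1CCC1)C(F)(F)F`.

The step drawn here, read from left to right, is a [2+2] cycloreversion of a beta-lactone to a ketene and a carbonyl compound.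

The saddle point and the minima on both sides were optimised at B3LYP-D3(BJ)/def2-SVP in gas phase, and every other level here is a single point on those geometries. Three things are open. How high does the saddle point stand above the ring? How much energy separates the ring from the two separate molecules? And what do the other levels give for both?

Energies are given in electronic energy at B3LYP-D3(BJ)/def2-SVP in the gas phase, unless something else is named, and a barrier is counted from the reactant at its lowest located minimum. Passing the saddle point costs the ring a barrier in electronic energy above the reactant at its lowest located minimum at B3LYP-D3(BJ)/def2-SVP in the gas phase that comes to 56.1 kcal/mol. The two sides of the step lie apart by a reaction energy of 34.6 kcal/mol in electronic energy between the separate, relaxed molecules of the two sides at B3LYP-D3(BJ)/def2-SVP in the gas phase.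

The first single point keeps the functional of the geometry and changes the basis set, which gives B3LYP-D3(BJ)/def2-TZVP. On the same structures, the calculation has a barrier in electronic energy above the reactant at its lowest located minimum at B3LYP-D3(BJ)/def2-TZVP//B3LYP-D3(BJ)/def2-SVP in the gas phase that comes to 52.4 kcal/mol. For the two sides, there is a reaction energy of 27.1 kcal/mol in electronic energy between the separate, relaxed molecules of the two sides at B3LYP-D3(BJ)/def2-TZVP//B3LYP-D3(BJ)/def2-SVP in the gas phase. Set against B3LYP-D3(BJ)/def2-SVP, B3LYP-D3(BJ)/def2-TZVP//B3LYP-D3(BJ)/def2-SVP lowers the barrier, counted from the reactant at its lowest located minimum, by 3.7 kcal/mol, both in electronic energy in the gas phase.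

The second single point keeps the basis set of the geometry and changes the functional, which gives PBE0-D3(BJ)/def2-SVP. Here the saddle point stands at a barrier in electronic energy above the reactant at its lowest located minimum at PBE0-D3(BJ)/def2-SVP//B3LYP-D3(BJ)/def2-SVP in the gas phase that comes to 62.3 kcal/mol. The two sides come out with a reaction energy of 42.9 kcal/mol in electronic energy between the separate, relaxed molecules of the two sides at PBE0-D3(BJ)/def2-SVP//B3LYP-D3(BJ)/def2-SVP in the gas phase. Set against B3LYP-D3(BJ)/def2-SVP, PBE0-D3(BJ)/def2-SVP//B3LYP-D3(BJ)/def2-SVP raises the barrier, counted from the reactant at its lowest located minimum, by 6.2 kcal/mol, both in electronic energy in the gas phase. Outside that comparison, ωB97M-V/def2-TZVP, which benchmarks usually find more accurate, gives this step a barrier of 59.4 kcal/mol and a reaction energy of +34.9 kcal/mol on the same geometries.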